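The question is which bonds change in this step, how its barrier is corrected, and what margin a further step of its class calls for.

In the reactant `C1COC(C/[C:1](=[O+:5]/[O-:9])[CH2:8]C2OCCO2)O1`, C1 has three neighbours: O5, C8 and a second methylene carbon. O5 carries a formal positive charge and is double-bonded to C1, while O9 is the end oxygen, singly bonded to O5 and carrying a formal negative charge. C8 is a methylene carbon: it bears H8, a second hydrogen and a five-membered dioxolane ring, attached through the ring carbon that stands between the two ring oxygens. The second methylene carbon on C1 bears a dioxolane ring of the same kind, so the two carbon substituents on C1 are identical as drawn. The product is `C1COC(C/[C:1]([O:5][OH:9])=[CH:8]\C2OCCO2)O1`.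

As drawn, from left to right, this step is a 1,4-shift of a hydrogen from the syn alkyl group of a carbonyl oxide to its end oxygen.

The hydrogen in question is H8 on C8, and C8 is linked to O9 through C1 and O5. H8-C8 breaks and H8-O9 forms. In the same step, C8-C1 rises to a double bond and C1-O5 drops to a single bond. The product is a neutral vinyl hydroperoxide: O9 now ends a hydroperoxy group on C1, C8 is a vinylic carbon bearing one hydrogen and its dioxolane ring, and neither O5 nor O9 carries a formal charge.

In this class one molecule passes through the saddle point; its barriers here are measured from the reactant at its lowest located minimum, at B3LYP-D3(BJ)/def2-SVP, on that level's own geometries and harmonic frequencies, the gas ideal at 1 atm, 298.15 K. Three terms lead from the electronic barrier to the free energy of activation: zero-point energy, thermal enthalpy, and minus the temperature times the entropy, each as a change. This step's barrier is 15.8 kcal/mol in electronic energy and 12.8 kcal/mol in free energy: a correction of -3.0 kcal/mol. 52 steps counted for the class: a median correction of -2.5 kcal/mol, four in five between -3.5 kcal/mol and -2.1 kcal/mol; this step's correction lies inside that range. The rule to carry over: electronic barrier less 2.5 kcal/mol gives the barrier in free energy, within 1.0 kcal/mol for at least four in five counted steps. On this step the rule predicts 13.3 kcal/mol, the calculation finds 12.8 kcal/mol, 0.5 kcal/mol away, inside the margin.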